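`Fc1ccccc1[C:8]#[N+:6][O-:3].CC(=O)[C:5]#[CH:2]`

Two bonds to make, C8-C5 and O3-C2, and the reaction as drawn is `Fc1ccccc1[C:8]#[N+:6][O-:3].CC(=O)[C:5]#[CH:2]>>CC(=O)[c:5]1[c:8](-c2ccccc2F)[n:6][o:3][cH:2]1`.

The step drawn here, read from left to right, is a 1,3-dipolar cycloaddition of a nitrile oxide to an alkyne.

Start with the left side. In `[O-:3][N+:6]#[C:8]c1ccccc1F`, C8 carries the fluorophenyl ring, C8-N6 is drawn as a triple bond, N6 bears the formal plus charge, and O3, bonded to N6, bears the formal minus charge. The fluorine stands on the ring carbon next to the one bonded to C8. In `[CH:2]#[C:5]C(C)=O` the triple bond is C5-C2: C5 carries the acetyl group, and C2 is the terminal carbon with its hydrogen.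

On the right, `CC(=O)[c:5]1[cH:2][o:3][n:6][c:8]1-c1ccccc1F` is neutral as drawn and carries a five-membered ring. Walk round that ring: C5 is bonded to C8, C8 to N6, N6 to O3, O3 to C2, and C2 back to C5. Three of these atoms, C8, N6 and O3, come from the nitrile oxide, and two, C5 and C2, come from the alkyne. Each new bond joins one end of the unit C8, N6, O3 to one end of C5-C2. So C8, with the fluorophenyl ring, ends up next to C5, with the acetyl group, and C2 with its hydrogen stands between C5 and O3.

C8-N6 drops to a double bond in that ring, and C5-C2 drops to a double bond too. N6-O3 is a single bond as drawn on both sides of the arrow. Every atom bonded on the left stays bonded on the right. That much can be read off the drawing, and the rest needs numbers.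

For those, energies are given in electronic energy at B3LYP-D3(BJ)/def2-SVP in the gas phase and a barrier is counted from the complex of the two partners, unless something else is named. Also, by bond order is meant the Wiberg bond order in the IAO basis, by charge the IAO charge.

Atoms to watch along the path: C8 and C5, O3 and C2.

Once 24% of the stretch of the path in which the bonds change lies behind, the electronic energy at B3LYP-D3(BJ)/def2-SVP in the gas phase has come to 14.1 kcal/mol above the complex of the two partners; C8-C5 measures 2.32 Å (bond order 0.19), O3-C2 measures 2.19 Å (0.23).

Where does the transition state lie? 28% of the stretch of the path in which the bonds change lies before the transition state.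

How high is the barrier? The calculation finds a barrier that comes to 14.2 kcal/mol above the complex of the two partners, in electronic energy at B3LYP-D3(BJ)/def2-SVP in the gas phase. Right beside it stands a barrier that comes to 15.5 kcal/mol above the complex of the two partners, in electronic energy at ωB97M-V/def2-TZVP//B3LYP-D3(BJ)/def2-SVP in the gas phase.

How far have the two forming bonds come at that saddle point? At the transition state the two forming bonds stand, on average, at 20% of their change in bond order; under 40% counts as early and over 60% as late, so it is early; the per cent of the stretch measures something else, the place on the way.

The path has a single stage.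

The atoms to check at the next point are again C8, C5, O3 and C2.

Once 75% of the stretch of the path in which the bonds change lies behind, the electronic energy at B3LYP-D3(BJ)/def2-SVP in the gas phase has come to 24.3 kcal/mol below the complex of the two partners; C8-C5 measures 1.72 Å (bond order 0.90), O3-C2 measures 1.70 Å (0.84).

The path goes on beyond the point at 75% of that stretch: the energy there is still 50.5 kcal/mol above the minimum at the product end of the path. Overall the step has a reaction energy of -74.8 kcal/mol between the minima at the two ends of the path, in electronic energy at B3LYP-D3(BJ)/def2-SVP in the gas phase.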